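`C1CC1[B:7](C1CC1)[CH2:8][C:6]#[N:3]`

Let us start with what the drawing gives us. Boron B7 carries two cyclopropyl groups and the methylene carbon C8, and C8 carries the cyano group, with C6 triple-bonded to N3. Here is the step on the board: `C1CC1[B:7](C1CC1)[CH2:8][C:6]#[N:3]>>C1CC1[B:7](C1CC1)[N:3]=[C:6]=[CH2:8]`. The step drawn here, read from left to right, is a 1,3 shift of boron from carbon to nitrogen in alpha-boryl nitriles. The B7-N3 bond forms and the B7-C8 bond breaks, while C8-C6 gains double-bond character. C6-N3 is drawn triple on the left and double on the right.

From the structures one would expect the empty p orbital on boron to be the decisive feature. The forecaster pictured boron bridging C8 and N3 at the saddle point. The forecaster reasoned that a vacant orbital should make this shift easier than a shift of carbon or hydrogen. It expected the two cyclopropyl groups to raise the barrier a little by partly stabilizing the boron. The forecaster reasoned that turning the nitrile into a ketenimine would cost energy. It expected the new boron-nitrogen bond to be stronger than the boron-carbon bond lost. It expected the nitrogen lone pair to donate into the empty boron orbital. It concluded that these effects would nearly cancel and leave the product on the uphill side.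

Now let us put a number on the climb. Unless the sentence names something else, read every energy as electronic energy at ωB97M-V/def2-TZVP on geometries from B3LYP-D3(BJ)/def2-SVP in the gas phase and every barrier as measured from the reactant at its lowest located minimum. For this saddle point the calculation gives a barrier of 31.0 kcal/mol in electronic energy above the reactant at its lowest located minimum at ωB97M-V/def2-TZVP//B3LYP-D3(BJ)/def2-SVP in the gas phase. The blind forecast of 23.0 kcal/mol for the barrier in electronic energy above the reactant at its lowest located minimum at ωB97M-V/def2-TZVP//B3LYP-D3(BJ)/def2-SVP in the gas phase turned out 8.0 kcal/mol too low.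

We can now walk through the kinds of energy. Zero-point energy is the vibrational energy that a molecule keeps even in its lowest vibrational state. With that term included we write a barrier of 29.7 kcal/mol in electronic energy with zero-point energy above the reactant at its lowest located minimum at ωB97M-V/def2-TZVP//B3LYP-D3(BJ)/def2-SVP in the gas phase. Enthalpy brings us to a barrier of 29.2 kcal/mol in enthalpy above the reactant at its lowest located minimum at ωB97M-V/def2-TZVP//B3LYP-D3(BJ)/def2-SVP in the gas phase. Free energy comes next, as a barrier of 30.9 kcal/mol in free energy (harmonic, 1 atm) above the reactant at its lowest located minimum at ωB97M-V/def2-TZVP//B3LYP-D3(BJ)/def2-SVP in the gas phase. Changing the standard state, we write a barrier of 30.9 kcal/mol in free energy (harmonic, 1 M) above the reactant at its lowest located minimum at ωB97M-V/def2-TZVP//B3LYP-D3(BJ)/def2-SVP in the gas phase. Treating the low modes differently, we arrive at a barrier of 30.4 kcal/mol in free energy (low modes after Grimme, 1 atm) above the reactant at its lowest located minimum at ωB97M-V/def2-TZVP//B3LYP-D3(BJ)/def2-SVP in the gas phase. The same treatment with the other standard state gives a barrier of 30.4 kcal/mol in free energy (low modes after Grimme, 1 M) above the reactant at its lowest located minimum at ωB97M-V/def2-TZVP//B3LYP-D3(BJ)/def2-SVP in the gas phase.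

Now we go through the other methods on the board. Keeping the structures of the saddle point and of the minima on both sides as B3LYP-D3(BJ)/def2-SVP gave them, the barrier in electronic energy above the reactant at its lowest located minimum in the gas phase is 31.2 kcal/mol at B3LYP-D3(BJ)/def2-SVP, 33.5 kcal/mol at B3LYP-D3(BJ)/def2-TZVP, 29.0 kcal/mol at M06-2X/6-31G(d), 30.9 kcal/mol at ωB97X-D/def2-SVP and 31.0 kcal/mol at ωB97M-V/def2-TZVP. Taking them one at a time, set against B3LYP-D3(BJ)/def2-SVP, B3LYP-D3(BJ)/def2-TZVP//B3LYP-D3(BJ)/def2-SVP raises the barrier, counted from the reactant at its lowest located minimum, by 2.3 kcal/mol; both barriers are in electronic energy in the gas phase. For the next one, set against B3LYP-D3(BJ)/def2-SVP, M06-2X/6-31G(d)//B3LYP-D3(BJ)/def2-SVP lowers the barrier, counted from the reactant at its lowest located minimum, by 2.2 kcal/mol; both barriers are in electronic energy in the gas phase. Closing that row, set against B3LYP-D3(BJ)/def2-SVP, ωB97X-D/def2-SVP//B3LYP-D3(BJ)/def2-SVP moves the barrier, counted from the reactant at its lowest located minimum, by 0.3 kcal/mol: the two values count as about the same; both barriers are in electronic energy in the gas phase.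

Last we put the molecule into a continuum. The barrier, counted from the reactant at its lowest located minimum, rises by 2.8 kcal/mol on the way from the gas phase into a conductor-like polarizable continuum model of acetonitrile, at B3LYP-D3(BJ)/def2-SVP, in electronic energy. Alongside it, the barrier, counted from the reactant at its lowest located minimum, rises by 2.4 kcal/mol on the way from the gas phase into the SMD (solvation model based on density) continuum model of acetonitrile, at B3LYP-D3(BJ)/def2-SVP, in electronic energy. Then we turn to the other medium, where the barrier, counted from the reactant at its lowest located minimum, rises by 1.5 kcal/mol on the way from the gas phase into a conductor-like polarizable continuum model of toluene, at B3LYP-D3(BJ)/def2-SVP, in electronic energy. With its second model, the barrier, counted from the reactant at its lowest located minimum, moves by 0.7 kcal/mol on the way from the gas phase into the SMD (solvation model based on density) continuum model of toluene, at B3LYP-D3(BJ)/def2-SVP, in electronic energy: the two values count as about the same.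

That leaves the far end of the path. The step ends in a reaction energy that comes to 2.3 kcal/mol in electronic energy between the minima at the two ends of the path at ωB97M-V/def2-TZVP//B3LYP-D3(BJ)/def2-SVP in the gas phase. We also write down a reaction energy that comes to 2.2 kcal/mol in electronic energy between the reactant and the product, each at its lowest located minimum at ωB97M-V/def2-TZVP//B3LYP-D3(BJ)/def2-SVP in the gas phase. The board also carries a reaction energy that comes to -4.8 kcal/mol in electronic energy between the minima at the two ends of the path at B3LYP-D3(BJ)/def2-SVP in the gas phase. The blind forecast of 3.0 kcal/mol for the reaction energy in electronic energy between the reactant and the product, each at its lowest located minimum at ωB97M-V/def2-TZVP//B3LYP-D3(BJ)/def2-SVP in the gas phase turned out 0.8 kcal/mol too high, which counts as a hit.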